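On seeing the structures, the forecaster thought at once of a fragmentation that passes a hydrogen around a ring. Let us put the reactant on the board, `OO[C:3](=[CH2:8])[CH2:9][CH2:7][OH:5]`, and follow the atoms ourselves. The hydroxyl hydrogen H5 sits on O5. O5 is bonded to C7, C7 to C9, C9 to C3, and C3 carries the terminal methylene C8 by a double bond. The hydroperoxy group is also on C3, and none of its atoms appears among the bonds that change. The products are `[O:5]=[CH2:7]` and `OO[C:3]([CH3:8])=[CH2:9]`. To get there, C8-H5 forms, O5-H5 breaks and C7-C9 breaks. Along the way C7-O5 rises to a double bond, C9-C3 rises to a double bond, and C3-C8 drops to a single bond. If we count H5, O5, C7, C9, C3 and C8, the reacting atoms form a ring of six at the transition state.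

Now the forecaster's argument. The forecaster reasoned that a carbon-carbon single bond and an oxygen-hydrogen bond are given up for a carbonyl pi bond and a carbon-hydrogen bond, so that the step should cost energy overall. It reasoned that the hydroperoxy group would only ride along and would change the barrier very little. From there the forecaster concluded that the barrier should lie in the range it thought usual for pericyclic fragmentations with hydrogen transfer. Since the step was expected to cost energy, the forecaster expected a transition state that looks like the products. The forecaster pictured C7-C9 stretched well past its midpoint toward cleavage, and it pictured H5 roughly midway between O5 and C8. With the carbon-carbon bond thought to be largely gone, the forecaster judged that the transition state would be late.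

We turn to the geometry, starting with the hydrogen. The optimised structures have O5-H5 measuring 0.97 Å at the reactant end of the path, and at the saddle point we find O5-H5 measuring 1.41 Å at the transition state. On that distance, the forecast of 1.30 Å for O5-H5 was 0.11 Å too short, which counts as a hit. The other side of the transfer shows C8-H5 measuring 1.25 Å, on its way to C8-H5 measuring 1.10 Å at the product end of the path.

Next the carbon skeleton. In the calculation we find C7-C9 measuring 1.54 Å at the reactant end of the path, and the saddle point has C7-C9 measuring 1.85 Å at the transition state. The forecast of 2.05 Å for C7-C9 was 0.20 Å too long.

How far has each bond come? A word on the measure before we use it: bond orders are Wiberg bond orders in the IAO basis and charges are IAO charges, at B3LYP-D3(BJ)/def2-SVP. In these terms O5-H5 stands at 66% of its change in bond order at the transition state, and C8-H5 stands at 63% of its change in bond order. For the carbon-carbon bond, C7-C9 stands at 40% of its change in bond order. Setting the two breaking bonds side by side, the bond order of C7-C9 at the transition state, 0.60, is larger than that of O5-H5, 0.30. The bonds that only change their order can be read the same way: the carbonyl in the making shows a C7-O5 bond order of 1.37 at the transition state, and the allyl part shows a C9-C3 bond order of 1.30 next to a C3-C8 bond order of 1.23. As an overall figure, the three forming and breaking bonds have made 56% of their change in bond order on average, and the calculation also yields a synchronicity of 0.85 at the transition state. As to where the saddle point lies along the path, the blind forecast that the transition state would be late does not hold: this is a central transition state.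

That leaves the energies, and we need the convention on the board: what follows is electronic energy at ωB97M-V/def2-TZVP on geometries from B3LYP-D3(BJ)/def2-SVP in the gas phase wherever nothing else is named, with each barrier counted from the minimum at the reactant end of the path. The two ends of the path are separated by a 12.3 kcal/mol reaction energy in electronic energy between the minima at the two ends of the path at ωB97M-V/def2-TZVP//B3LYP-D3(BJ)/def2-SVP in the gas phase. For the climb itself we can look at three functionals on one set of geometries. The geometry level itself gives a barrier in electronic energy above the minimum at the reactant end of the path at B3LYP-D3(BJ)/def2-SVP in the gas phase that comes to 32.9 kcal/mol. A second functional gives a barrier in electronic energy above the minimum at the reactant end of the path at M06-2X/def2-TZVP//B3LYP-D3(BJ)/def2-SVP in the gas phase that comes to 39.3 kcal/mol. The value we take as our reference is a barrier in electronic energy above the minimum at the reactant end of the path at ωB97M-V/def2-TZVP//B3LYP-D3(BJ)/def2-SVP in the gas phase that comes to 38.6 kcal/mol. Against that number, the blind forecast of 47.0 kcal/mol for the barrier in electronic energy above the minimum at the reactant end of the path at ωB97M-V/def2-TZVP//B3LYP-D3(BJ)/def2-SVP in the gas phase was 8.4 kcal/mol too high.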